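`CO[C:2](C)=[C:3]=O.CCC[CH:9]=[O:5]`

A methoxy group and a methyl group sit on C2 of the ketene, and a propyl chain and one hydrogen sit on C9 of the aldehyde, in the reaction `CO[C:2](C)=[C:3]=O.CCC[CH:9]=[O:5]>>CCC[C@@H:9]1[C@:2](C)(OC)[C:3](=O)[O:5]1`. The step drawn here, read from left to right, is a [2+2] cycloaddition of a ketene with a carbonyl compound to a beta-lactone.

What are the two molecules? The left-hand molecule, `CO[C:2](C)=[C:3]=O`, has a chain of three double-bonded atoms: C2 is double-bonded to C3, and C3 is double-bonded to an oxygen atom. C3 carries these two double bonds and no further group. C2 has the methoxy oxygen and the methyl carbon as its two other neighbours. The right-hand molecule, `CCC[CH:9]=[O:5]`, is butanal: an unbranched chain of four carbons that ends in C9, with O5 double-bonded to C9.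

Which bonds are new? Two bonds form, each joining an atom of the ketene to an atom of the aldehyde. In one, C2-C9 forms between two carbon atoms. In the other, C3-O5 forms between the carbon that carries the ketene's oxygen and the oxygen of the aldehyde.

Which existing bonds change? C2-C3 drops to a single bond, and C9-O5 drops to a single bond. The double bond between C3 and the ketene's own oxygen atom is present on both sides of the drawn reaction.

What is new in the product? It holds a four-membered ring of C2, C3, O5 and C9. C2 now bears the methoxy and methyl groups beside its two ring bonds, C9 the propyl chain and the hydrogen, and C3 a carbonyl oxygen. C2 and C9 are both drawn as stereocentres.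

B3LYP-D3(BJ)/def2-SVP, gas phase, for energies, geometries and harmonic frequencies alike; in this class two molecules meet at the saddle point, and both barriers count from the separated molecules. The energy that vibrations keep at absolute zero, the zero-point energy, differs between starting point and saddle point: that difference is added. This reaction's barrier: 11.2 kcal/mol in electronic energy, 12.7 kcal/mol with zero-point energy; the correction is +1.5 kcal/mol. Four in five of 380 counted reactions of the class show a correction from +1.2 kcal/mol to +1.9 kcal/mol, median +1.6 kcal/mol. Among these reactions a correction of +1.6 kcal/mol brought the electronic barrier to the one with zero-point energy, within a margin of 0.4 kcal/mol, in at least four cases in five. For this reaction the sum is 12.8 kcal/mol, the computed barrier 12.7 kcal/mol: a gap of 0.1 kcal/mol, inside the margin.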